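`C[C@H:1](c1ncco1)[OH:7].C1CC[C:6](=[O:2])C1`

Trust nothing yet but the drawing. C1 carries a methyl group, an oxazole ring, the hydrogen H1 and the oxygen O7, and O7 carries the hydrogen H7. C6 is the carbonyl carbon of a five-membered ring, joined to O2 by a double bond. The reaction as drawn is `C[C@H:1](c1ncco1)[OH:7].C1CC[C:6](=[O:2])C1>>C[C:1](c1ncco1)=[O:7].C1CC[CH:6]([OH:2])C1`. As drawn, from left to right, this step is an uncatalysed transfer of two hydrogens from an alcohol to a carbonyl group. Two bonds form, H1-C6 and H7-O2, and two break, H1-C1 and O7-H7. C1-O7 rises to a double bond and C6-O2 drops to a single bond.

What should a reader expect from these structures alone? The forecaster reasoned that H7 and H1 must both move in the same elementary step. It reasoned that the proton transfer would be easy once the two oxygens came close, and it thought the hydride transfer would be the demanding event. The forecaster expected H7-O2 to change before H1-C1, and it pictured H7-O2 nearly formed with H1 still short of midway between C1 and C6. It concluded that one transition state would carry the whole path, so the path should run in one stage. The forecaster judged the reaction close to thermoneutral, so the transition state should sit near the middle of the path. It inferred a barrier height from uncatalysed transfers of this kind.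

Now the calculation. What follows is electronic energy at B3LYP-D3(BJ)/def2-SVP in the gas phase wherever nothing else is named, with each barrier counted from the complex of the two partners. Bond orders are Wiberg bond orders in the IAO basis and charges are IAO charges. Which distances do H1 and H7 show near the start?
At 3% of the stretch of the path in which the bonds change the electronic energy at B3LYP-D3(BJ)/def2-SVP in the gas phase is 16.0 kcal/mol above the complex of the two partners, with H1-C6 at 1.79 Å (bond order 0.07), H7-O2 at 1.63 Å (0.12), H1-C1 at 1.10 Å (0.84), O7-H7 at 0.98 Å (0.75). Where does the transition state lie? The transition state lies at 45% of the stretch of the path in which the bonds change. What do H1 and H7 show at that saddle point? At 45% of the stretch of the path in which the bonds change the electronic energy at B3LYP-D3(BJ)/def2-SVP in the gas phase is 34.2 kcal/mol above the complex of the two partners, with H1-C6 at 1.34 Å (bond order 0.45), H7-O2 at 1.18 Å (0.45), H1-C1 at 1.34 Å (0.45), O7-H7 at 1.20 Å (0.43). Here H7-O2 is less fully formed than the forecaster pictured, and H1 is already midway between C1 and C6. At 45% of that stretch the path is not yet at its end: the energy there lies 27.9 kcal/mol above the minimum at the product end of the path. The calculation reports a reaction energy in electronic energy between the minima at the two ends of the path at B3LYP-D3(BJ)/def2-SVP in the gas phase that comes to 6.3 kcal/mol. At this level and between these minima, the step is more uphill than the forecaster's guess of close to thermoneutral.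

How high is that saddle point above the complex, then? The calculation gives a barrier of 34.2 kcal/mol in electronic energy above the complex of the two partners at B3LYP-D3(BJ)/def2-SVP in the gas phase. Beside it stands a barrier of 40.7 kcal/mol in electronic energy above the complex of the two partners at ωB97M-V/def2-TZVP//B3LYP-D3(BJ)/def2-SVP in the gas phase. The blind forecast of 30.0 kcal/mol for the barrier in electronic energy above the complex of the two partners at B3LYP-D3(BJ)/def2-SVP in the gas phase lies 4.2 kcal/mol under the calculated value. On the place of the saddle point, the blind forecast that the transition state would be central holds: judged by how far the bond changes have come, the transition state is central. Are the four bonds to hydrogen really level there? At the transition state, H1-C6, H7-O2, H1-C1 and O7-H7 are about equally far along. Do H1-C1 and O7-H7 break together or one after the other? Along the path H1-C1 and O7-H7 change together. As to the sequence at H7-O2 and H1-C1, the blind forecast that H7-O2 would change before H1-C1 along the path stays open: the calculation does not settle it. And how many stages does the path have? The forecast that the path would run in one stage holds: along the path the bonds change in one stage.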